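First thought at the sight of `C[C:4]([C:7](=O)[CH:1](N)N)=[CH2:9]>>C[C:4](=[C:7]=O)[CH2:9][CH:1](N)N`: a carbon has changed its neighbour. On the left, C1 bears two amino groups and is bonded to the carbonyl carbon C7. C7 is bonded to C4, and C4 carries a methyl group and a double bond to the methylene end C9. On the right, C1 is bonded to C9, and C7 has double bonds to C4 and to oxygen. C1-C7 breaks and C1-C9 forms. C7-C4 rises to a double bond and C4-C9 drops to a single bond. No hydrogen moves.

What would such a shift cost? The forecaster reasoned that C1 would have to bridge the two ends of a three-carbon unit. It expected a four-membered cyclic transition state. It thought that a concerted shift of this kind would be costly, because the moving carbon would have to keep partial bonding to both ends while the double bonds reorganised.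

What would the substituents do to that cost? The forecaster argued that the two amino groups on C1 would ease it. Their nitrogen lone pairs should donate into an emptying orbital as the bond to C7 stretched. The fragment left behind should take up negative charge and spread it over C7, the oxygen and C9. The forecaster pictured something like a tight ion pair. It concluded that the barrier would stay well under that of an unassisted alkyl shift.

Where should the saddle point lie? Both changing bonds should be long and of comparable length. The forecaster inferred that the transition state would sit near the middle of the path. It expected the breaking bond to be slightly shorter than the forming one.

How high does the step stand? Barriers are counted from the minimum at the reactant end of the path; unless something else is named they are given in electronic energy, in the gas phase, at ωB97M-V/def2-TZVP//B3LYP-D3(BJ)/def2-SVP. The calculation assigns the step a reaction energy in electronic energy between the minima at the two ends of the path at ωB97M-V/def2-TZVP//B3LYP-D3(BJ)/def2-SVP in the gas phase that comes to 6.0 kcal/mol. Between those two ends the path passes over an 88.7 kcal/mol barrier in electronic energy above the minimum at the reactant end of the path at ωB97M-V/def2-TZVP//B3LYP-D3(BJ)/def2-SVP in the gas phase. The blind forecast of 40.0 kcal/mol for the barrier in electronic energy above the minimum at the reactant end of the path at ωB97M-V/def2-TZVP//B3LYP-D3(BJ)/def2-SVP in the gas phase came out 48.7 kcal/mol too low.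

How long is the bond that forms? The optimised structures have C1-C9 measuring 1.55 Å at the product end of the path and C1-C9 measuring 2.50 Å at the transition state. The forecast of 2.35 Å for C1-C9 came out 0.15 Å too short, which counts as a hit.

And the bond that breaks? The path opens with C1-C7 measuring 1.55 Å at the reactant end of the path and reaches C1-C7 measuring 2.44 Å at the transition state. On this second distance, the forecast of 2.25 Å for C1-C7 came out 0.19 Å too short.

How far has each bond changed at the top of the path? By bond order is meant the Wiberg bond order in the IAO basis, by charge the IAO charge, at B3LYP-D3(BJ)/def2-SVP. The two bonds at C1 show a C1-C9 bond order of 0.32 at the transition state and a C1-C7 bond order of 0.26. Along the carbon frame, the same structure has a C7-C4 bond order of 1.49 and a C4-C9 bond order of 1.27. Turned into progress, C1-C9 has covered 33% of the way to its product bond order, while C1-C7 has covered 73% of the way to its product bond order. At the transition state, C1-C7 is further along than C1-C9, and along the path the bonds change in one stage. On average the two forming and breaking bonds stand at 53% of their change in bond order at the transition state. As for the place of the saddle point on the path, the blind forecast that the transition state would be central holds: the saddle point is central.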